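As drawn, the reactant of `C[C:4]1=[C:7](C=O)[C@@H:5]2[O:9][C:6](=O)[C@@:8]1(C(F)(F)F)[CH:1]=[CH:11]2>>O=[C:6]=[O:9].C[c:4]1[c:8](C(F)(F)F)[cH:1][cH:11][cH:5][c:7]1C=O` carries a methyl group on C4, a formyl group on C7 and a trifluoromethyl group on C8, and each of these three carbons is a reacting atom. The step drawn here, read from left to right, is a retro-Diels-Alder loss of carbon dioxide from the bicyclic adduct of a 2-pyrone and an alkyne. The reactant `C[C:4]1=[C:7](C=O)[C@H:5]2[CH:11]=[CH:1][C@:8]1(C(F)(F)F)[C:6](=O)[O:9]2` is bicyclic, with two bridgehead carbons, C5 and C8, joined by three bridges of two atoms each. One bridge is the double bond C4-C7, which holds the methyl and formyl groups. Another is the double bond C1-C11, whose two carbons each bear one hydrogen. The third is the lactone unit O9-C6, in which C6 is the carbonyl carbon and O9 is the ester oxygen. The bridgehead C5 bears one hydrogen and is bonded to O9, C7 and C11. The bridgehead C8 bears the trifluoromethyl group and is bonded to C6, C4 and C1. Two bonds break in the step, C8-C6 and C5-O9, and these are the two bonds that tie the lactone unit to the bridgeheads. No bond forms between atoms that were unbonded in the reactant. O9-C6 rises to a double bond, and C6, which carries its carbonyl oxygen throughout, leaves with two oxygens as carbon dioxide, `O=C=O`. The bonds C8-C1, C8-C4, C11-C5 and C5-C7 gain double-bond character, and the drawn double bonds C1-C11 and C4-C7 give up part of theirs. What is new in `C[c:4]1[c:7](C=O)[cH:5][cH:11][cH:1][c:8]1C(F)(F)F` is a benzene ring of the six carbons C1, C11, C5, C7, C4 and C8, in which C8 now bears the trifluoromethyl group as its one substituent and C5 keeps its hydrogen.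

B3LYP-D3(BJ)/def2-SVP for energies, geometries and harmonic frequencies alike, an ideal gas at 298.15 K and 1 atm; in this class one molecule passes through the saddle point, and barriers count from the reactant at its lowest located minimum. The Gibbs free energy of activation is the electronic barrier plus the changes in zero-point energy and thermal enthalpy, plus the entropy term, which is minus the temperature times the change in entropy. The barrier goes from 16.4 kcal/mol in electronic energy to 14.2 kcal/mol in free energy: by -2.2 kcal/mol. One molecule keeps its translation and nearly all its rotation: the entropy term alone comes to -0.5 kcal/mol. Over 163 counted reactions of the class: a median of -1.9 kcal/mol, -2.2 kcal/mol to -1.5 kcal/mol for four in five; here it lies at the lower end of that range. A margin of 0.4 kcal/mol around the electronic barrier less 1.9 kcal/mol took in at least four in five of these reactions: keep it for a further reaction. 16.4 kcal/mol less 1.9 kcal/mol leaves 14.5 kcal/mol; computed: 14.2 kcal/mol; the gap, 0.3 kcal/mol, lies inside the margin.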